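Look at the two structures with me. The starting molecule is `OC(O)C[CH2:5][N+:6]#[C-:9]`, the product `OC(O)C[CH2:5][C:9]#[N:6]`. What sits on the reacting atoms? C5 is a methylene carbon. On one side it carries a second methylene group, and beyond that comes a carbon that bears two hydroxyl groups. On the other side C5 is bonded to N6, and N6 is drawn with a formal positive charge and a triple bond to the terminal carbon C9, which is drawn with a formal negative charge. In the product the same two atoms are still triply bonded to each other, but now C9 is the one attached to C5, N6 is terminal, and the formal charges are gone.

So what has to happen? You can read it straight from the drawings. C5-N6 breaks. C5-C9 forms. The chain with the two hydroxyl groups is drawn the same on both sides.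

That leaves you with questions that no drawing answers. How high is the climb? Where on the path does the transition state lie? And where do C5, N6 and C9 stand relative to one another at different places along the way? Let us walk the path from the reactant end.

Two conventions before any number appears. For the energies, what follows is electronic energy at B3LYP-D3(BJ)/def2-SVP in the gas phase wherever nothing else is named, with each barrier counted from the minimum at the reactant end of the path. For the bonding, bond orders are Wiberg bond orders in the IAO basis and charges are IAO charges.

Start with a place on the reactant side of the path, and keep your eyes on the two distances from C5, one to N6 and one to C9. In the calculation, 27% into the stretch of the path in which the bonds change, the electronic energy at B3LYP-D3(BJ)/def2-SVP in the gas phase stands at 33.3 kcal/mol above the minimum at the reactant end of the path; C5-C9 is 2.06 Å long (bond order 0.20), C5-N6 is 1.60 Å long (0.78).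

Where is the top? According to the computed path, the transition state lies at 57% of the stretch of the path in which the bonds change. What does the triangle of C5, N6 and C9 look like there? The optimised saddle point gives you both distances and both bond orders side by side: 57% into the stretch of the path in which the bonds change, the electronic energy at B3LYP-D3(BJ)/def2-SVP in the gas phase stands at 43.6 kcal/mol above the minimum at the reactant end of the path; C5-C9 is 1.80 Å long (bond order 0.55), C5-N6 is 1.86 Å long (0.45). How is that position to be judged? Here, judged by how far the bond changes have come, the transition state is central.

Now the height itself. The path's own answer is a barrier of 43.6 kcal/mol in electronic energy above the minimum at the reactant end of the path at B3LYP-D3(BJ)/def2-SVP in the gas phase. A second energy evaluation on the same geometries yields a barrier of 38.0 kcal/mol in electronic energy above the minimum at the reactant end of the path at ωB97M-V/def2-TZVP//B3LYP-D3(BJ)/def2-SVP in the gas phase.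

Does the path contain any pause between the two bond changes? For this reaction the path has a single stage.

Finally, go over the top and on to the product side. Look again at the same two distances from C5, and also at the energy that goes with them: 98% into the stretch of the path in which the bonds change, the electronic energy at B3LYP-D3(BJ)/def2-SVP in the gas phase stands at 18.8 kcal/mol above the minimum at the reactant end of the path; C5-C9 is 1.54 Å long (bond order 0.97), C5-N6 is 2.24 Å long (0.06).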